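Groups on the reacting atoms, straight off the drawing of `[CH2:6]=[O+:2][O-:1].O=C1CCC[CH:9]=[C:3]1F>>O=C1CCC[C@@H:9]2[O:1][O:2][CH2:6][C@:3]12F`: C3 carries a fluorine atom and is bonded to the ketone carbon of the ring, C9 carries one hydrogen and is bonded to a ring methylene, and C6 is a methylene end with two hydrogens. As drawn, from left to right, this step is a 1,3-dipolar cycloaddition of a carbonyl oxide to an alkene.

The oxide partner is `[CH2:6]=[O+:2][O-:1]`, three heavy atoms in a row: C6 double-bonded to O2, and O2 bonded to O1, with the formal plus charge on O2 and the formal minus charge on O1. The alkene partner `O=C1CCC[CH:9]=[C:3]1F` is a six-membered carbocycle holding a ketone. Going round it: the ketone carbon, three methylenes, then C9 and C3. The ring double bond is C3-C9, with the fluorine on the end bonded to the ketone carbon.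

Now the changes, as drawn. Two bonds form in this step. C6-C3 forms between the methylene end of the oxide and the fluorine-bearing ring carbon. O1-C9 forms between the terminal oxygen and the ring carbon that carries the hydrogen. C6-O2 drops to a single bond, and C3-C9 drops to a single bond. No bond is drawn breaking: O1 and O2 stay bonded to each other, and the carbocycle stays whole.

The product `O=C1CCC[C@@H:9]2[O:1][O:2][CH2:6][C@:3]12F` has a five-membered ring with two neighbouring oxygens, fused to the six-membered carbocycle, and it is drawn with no formal charges. Walking round the new ring from C9, one passes O1, O2, C6 and C3. The two rings share C3-C9. The fluorine stays on C3, whose neighbours are now the fluorine, C6, C9 and the ketone carbon. C9 keeps its hydrogen and has O1, C3 and the ring methylene as its other neighbours. C6 is now a methylene between O2 and C3. The ketone is drawn unchanged, and C3 and C9 are both drawn with a defined configuration. The transition state of this step is endo.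

Question for these notes: how far along the path do C6-C3 and O1-C9 stand at the saddle point, and where does that put this step among its like?

At B3LYP-D3(BJ)/def2-SVP in the gas phase: electronic energies, counted from the complex of the two partners; a bond's progress is the share made of its change in Wiberg bond order between the path's two ends. This step's barrier is 1.9 kcal/mol and its reaction energy -51.0 kcal/mol. The saddle point in numbers: C6-C3 2.43 Å (bond order 0.20) and O1-C9 2.24 Å (bond order 0.24). 20%: so far, on the mean, the two forming bonds have come at the saddle point; over 66 steps of the class, computed alike, the median is 21%, and the middle eight tenths run from 17% to 27%: this step lies inside that span. These steps split at their median reaction energy, -52.5 kcal/mol: the more downhill half has its saddle points at a median of 20%, the other half at 25%: in this class the bonds have come less far at the saddle points of the more downhill steps; this step is of the less downhill half. Beside two other classes computed alike, from the most downhill on, each with its median reaction energy and the median of how far the bonds have come at its saddle points: this step's class, 66 steps: -52.5 kcal/mol, 21%; a 6 pi electrocyclic ring closure, 176 steps: -22.7 kcal/mol, 40%; a loss of dinitrogen from a diazirine to a carbene, 54 steps: +2.2 kcal/mol, 37%. On a next step of this step's class allow for 6 points to either side of the class's median: eight of ten or more of its steps lie within that; less far the more downhill that next step is. At the more reliable ωB97M-V/def2-TZVP the median reaction energy for the loss of dinitrogen from a diazirine to a carbene would be about -3 kcal/mol in place of +2.2 kcal/mol, so over half of the steps counted for it are downhill, not uphill.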